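What sits at the reacting atoms? In the reactant `C[S@:7](=[O:5])[C:3]1([CH2:8]C#N)CCCCC1`, C3 is a member of a six-membered carbocycle and bears no hydrogen. Outside the ring it carries the sulfinyl sulfur S7, which holds a methyl group and the oxygen O5. Its other neighbour outside the ring is C8, a methylene carbon with a cyano group and two hydrogens, one of them named H8.

The reaction as drawn is `C[S@:7](=[O:5])[C:3]1([CH2:8]C#N)CCCCC1>>C[S:7][OH:5].N#C[CH:8]=[C:3]1CCCCC1`.

As drawn, from left to right, this step is a sulfoxide syn elimination.

Which bonds are made and broken? H8 passes from C8 to O5: the H8-C8 bond breaks and the H8-O5 bond forms. The C3-S7 bond breaks in the same step, which separates the sulfur group from the ring.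

What is new in the products? One product is the sulfenic acid `C[S:7][OH:5]`, where S7-O5 drops to a single bond, and O5 now bears the former H8. The other is the alkene `N#C[CH:8]=[C:3]1CCCCC1`, where C8-C3 rises to a double bond, and C8 bears the cyano group and one remaining hydrogen.

Both barriers are electronic energies in the gas phase, counted from the reactant at its lowest located minimum, on geometries from B3LYP-D3(BJ)/def2-SVP.

At B3LYP-D3(BJ)/def2-SVP this step's barrier is 18.5 kcal/mol, at B3LYP-D3(BJ)/def2-TZVP 24.4 kcal/mol: a move by +5.9 kcal/mol.

In its class, 121 steps computed alike, the same change comes to +6.1 kcal/mol in the median and to between +5.0 kcal/mol and +7.2 kcal/mol in eight of ten: this step lies inside that span.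

On a next step computed alike the B3LYP-D3(BJ)/def2-SVP barrier and the class's median together estimate the barrier that B3LYP-D3(BJ)/def2-TZVP would give, allowance 1.1 kcal/mol: in the class itself that held for eight of ten or more of the steps.

This step's own barriers, 18.5 kcal/mol at B3LYP-D3(BJ)/def2-SVP and 24.4 kcal/mol at B3LYP-D3(BJ)/def2-TZVP, differ by 5.9 kcal/mol; after the median is added the sum, 24.6 kcal/mol, stands 0.2 kcal/mol away, within the allowance.

The 121 steps counted do not include this step.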